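Look at the groups around the reacting atoms in `CC(C)(Br)[C:2]#[CH:6].C[S:3][OH:1]>>CC(C)(Br)[C:2](=[CH2:6])[S@@:3](C)=[O:1]`. What sits on the alkyne? C2 carries a carbon bearing bromine and two methyl groups, and C6, at the terminal end of the triple bond, carries one hydrogen. And on the sulfenic acid? S3 carries a methyl group and O1, and O1 carries H1. As drawn, from left to right, this step is a syn addition of a sulfenic acid to an alkyne over five centres, giving the vinyl sulfoxide. Which bonds change, and between which atoms? C2-S3 forms, joining sulfur to the substituted alkyne carbon. O1-H1 breaks, and C6-H1 forms at the terminal carbon. C6-C2 drops to a double bond. What is new in the product? C6 is a methylene end, C2 bears S3, and S3 bears a methyl group and a double bond to O1. The geometries come from B3LYP-D3(BJ)/def2-SVP; the barriers, electronic energies in the gas phase, count from the separated molecules. This step's barrier is 10.9 kcal/mol at M06-2X/def2-TZVP and 10.6 kcal/mol at ωB97M-V/def2-TZVP: it moves by -0.3 kcal/mol. The moves of 338 steps computed alike in its class have the median -0.6 kcal/mol; between -1.1 kcal/mol and -0.3 kcal/mol fall eight of ten moves: this step lies at the upper edge of that span. Take the barrier at M06-2X/def2-TZVP of a next step computed alike and add the median of its class; the barrier at ωB97M-V/def2-TZVP should lie within 0.5 kcal/mol of that: in eight of ten cases or more a counted step stayed within the allowance. Before anything is added, this step's two barriers stand 0.3 kcal/mol apart; counting the median in, the sum is 10.3 kcal/mol, the distance 0.3 kcal/mol: within the allowance. This step is one of the 338 steps counted.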